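`c1ccc([CH:1]=[N+:7]=[N-:5])cc1.FC(F)(F)[C:3]#[CH:2]`

Start with the drawing. In both members the diazo carbon C1 carries one hydrogen and an aryl ring, and the alkyne `[CH:2]#[C:3]C(F)(F)F` has a hydrogen on C2 and a trifluoromethyl group on C3. The phenyl case in full: `c1ccc([CH:1]=[N+:7]=[N-:5])cc1.FC(F)(F)[C:3]#[CH:2]>>FC(F)(F)[C:3]1=[CH:2][C@@H:1](c2ccccc2)[N:7]=[N:5]1`. C1-C2 and N5-C3 are the two bonds that form, and the product is a five-membered ring holding C1, C2, C3, N5 and N7.

The one change is a methoxy group at the para position of the aryl ring, where the phenyl member has a hydrogen. That ring carbon stands opposite the one bonded to C1, and it is neither a reacting atom nor next to one.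

The forecaster reasoned that the diazo compound would give electrons into the low empty orbital of the electron-poor alkyne. The forecaster expected the methoxy group to push electron density through the ring onto C1, and it reasoned that this would make C1 a stronger nucleophile. The forecaster concluded that the 4-methoxyphenyl member would have the lower barrier. The forecaster also guessed a figure for the gap between the two barriers.

For the energies, what follows is electronic energy at ωB97M-V/def2-TZVP on geometries from B3LYP-D3(BJ)/def2-SVP in the gas phase wherever nothing else is named, with each barrier counted from the separated molecules. On the direction of the effect: the blind forecast that the 4-methoxyphenyl member would have the lower barrier holds: the barrier in electronic energy above the separated molecules at ωB97M-V/def2-TZVP//B3LYP-D3(BJ)/def2-SVP in the gas phase for the 4-methoxyphenyl member, 10.1 kcal/mol, is lower than that for the phenyl member, 11.2 kcal/mol. The blind forecast of 1.3 kcal/mol for the gap by which the 4-methoxyphenyl member would lie below the other, both barriers taken in electronic energy above the separated molecules at ωB97M-V/def2-TZVP//B3LYP-D3(BJ)/def2-SVP in the gas phase, came out 0.2 kcal/mol too large, which counts as a hit. Member to member, the barrier in electronic energy above the separated molecules at ωB97M-V/def2-TZVP//B3LYP-D3(BJ)/def2-SVP in the gas phase of the 4-methoxyphenyl member lies 1.1 kcal/mol below that of the phenyl member.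

Now the two transition states, bond by bond. The bond orders are of Wiberg's kind, in the IAO basis, at B3LYP-D3(BJ)/def2-SVP. The varied ring sits on C1. The bond to ask about next is C1-C2, then N5-C3, the other new bond. The two members are about the same in the C1-C2 distance, the N5-C3 distance, the mean share of their change in bond order that the two forming bonds have made and the synchronicity, all at the transition state. As for the place on the path, the transition state is early in both members.

The step ends at the ring product, `FC(F)(F)C1=C[C@@H](c2ccccc2)N=N1` for the phenyl member and `COc1ccc([C@H]2C=C(C(F)(F)F)N=N2)cc1` for the 4-methoxyphenyl member. The reaction energy in electronic energy between the separate, relaxed molecules of the two sides at ωB97M-V/def2-TZVP//B3LYP-D3(BJ)/def2-SVP in the gas phase for the 4-methoxyphenyl member, -58.4 kcal/mol, is lower than that for the phenyl member, -57.3 kcal/mol. For the geometry's own level, the barrier in electronic energy above the separated molecules at B3LYP-D3(BJ)/def2-SVP in the gas phase for the phenyl member, 8.4 kcal/mol, is higher than that for the 4-methoxyphenyl member, 7.3 kcal/mol.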